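The reactant `C#[C:5][C:4](=O)[C:3]#[C:2][CH3:8]` is a ketone whose carbonyl carbon C4 carries an alkyne on each side. One of them is the ethynyl group, attached through C5. The other runs C3, C2 and ends in the methyl carbon C8, which holds H8. The products are `C=C=C=C=O` and `C#C`.

Which bonds must change to get there? H8 leaves the methyl group, so C8-H8 breaks, and it arrives on the ethynyl carbon, so C5-H8 forms. The ethynyl group departs from the carbonyl carbon, so C4-C5 breaks. In what remains, C8-C2 rises to a double bond, C2-C3 drops to a double bond and C3-C4 rises to a double bond, leaving a chain of cumulated double bonds that ends in the carbonyl oxygen.

What does the saddle point look like? The reacting atoms C5, C4, C3, C2, C8 and H8 form a ring of six atoms there. Its geometry, and those of the minima on both sides, were optimised at B3LYP-D3(BJ)/def2-SVP in the gas phase.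

How high is the climb at the geometry's own level? A convention comes before the answer: energies are given in electronic energy at B3LYP-D3(BJ)/def2-SVP in the gas phase, unless something else is named, and a barrier is counted from the minimum at the reactant end of the path. The calculation gives a 67.6 kcal/mol barrier in electronic energy above the minimum at the reactant end of the path at B3LYP-D3(BJ)/def2-SVP in the gas phase. For the step as a whole it gives a reaction energy of 25.8 kcal/mol in electronic energy between the minima at the two ends of the path at B3LYP-D3(BJ)/def2-SVP in the gas phase.

How much does the number move when the energy is taken again with another functional and the triple-zeta basis? With the next functional the calculation gives a 74.9 kcal/mol barrier in electronic energy above the minimum at the reactant end of the path at M06-2X/def2-TZVP//B3LYP-D3(BJ)/def2-SVP in the gas phase. Against the starting value, going from B3LYP-D3(BJ)/def2-SVP to M06-2X/def2-TZVP//B3LYP-D3(BJ)/def2-SVP, in electronic energy in the gas phase, raises the barrier, counted from the minimum at the reactant end of the path, by 7.3 kcal/mol. The two ends of the path are then separated by a reaction energy of 27.7 kcal/mol in electronic energy between the minima at the two ends of the path at M06-2X/def2-TZVP//B3LYP-D3(BJ)/def2-SVP in the gas phase.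

And what comes from the remaining functional, in the same basis? Here the calculation gives a 75.5 kcal/mol barrier in electronic energy above the minimum at the reactant end of the path at ωB97M-V/def2-TZVP//B3LYP-D3(BJ)/def2-SVP in the gas phase. The step as a whole comes with a reaction energy of 29.1 kcal/mol in electronic energy between the minima at the two ends of the path at ωB97M-V/def2-TZVP//B3LYP-D3(BJ)/def2-SVP in the gas phase. As for the barrier's shift, going from B3LYP-D3(BJ)/def2-SVP to ωB97M-V/def2-TZVP//B3LYP-D3(BJ)/def2-SVP, in electronic energy in the gas phase, raises the barrier, counted from the minimum at the reactant end of the path, by 7.9 kcal/mol.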